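`CC(=O)/[CH:8]=[N+:9](/C)[O-:1].COC(=O)C[C:5]#[C:2]C`

I start with what is drawn. An acetyl group sits on C8, the carbon end of the nitrone. N9 carries a methyl group and a formal positive charge, and O1 carries the formal negative charge. On the alkyne, C2 bears a methyl group. C5 bears a methylene that leads to the ester group. I write the step down: `CC(=O)/[CH:8]=[N+:9](/C)[O-:1].COC(=O)C[C:5]#[C:2]C>>COC(=O)C[C:5]1=[C:2](C)[O:1][N:9](C)[C@@H:8]1C(C)=O`.

Two bonds form: C8-C5 and O1-C2. C8-N9 drops to a single bond. C5-C2 is drawn triple on the left and double on the right. The step drawn here, read from left to right, is a 1,3-dipolar cycloaddition of a nitrone to an alkyne. The saddle point I want is the one with the acetyl carbonyl group s-trans to the C8-N9 double bond, and its reacting atoms form a ring of five.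

How high should it be? The forecaster reasoned that the acetyl group would make the dipole a somewhat better acceptor. It thought the alkyne was not activated at all. The forecaster judged that an internal alkyne would be a sluggish partner. It expected a barrier somewhat above that of an activated alkene partner. For the energy of the whole step, the forecaster reasoned that trading a triple bond for a double bond and two new bonds would be strongly downhill. It expected the lost conjugation of the acetyl group to temper this only slightly.

Now I need a number. Unless the sentence names something else, read every energy as electronic energy at ωB97M-V/def2-TZVP on geometries from B3LYP-D3(BJ)/def2-SVP in the gas phase and every barrier as measured from the separated molecules. I begin with the bare electronic energy, and the calculation gives a barrier of 8.2 kcal/mol in electronic energy above the separated molecules at ωB97M-V/def2-TZVP//B3LYP-D3(BJ)/def2-SVP in the gas phase. The blind forecast of 21.0 kcal/mol for the barrier in electronic energy above the separated molecules at ωB97M-V/def2-TZVP//B3LYP-D3(BJ)/def2-SVP in the gas phase came out 12.8 kcal/mol too high.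

I go through the kinds of energy one at a time. Zero-point energy is the vibrational energy that a molecule keeps even at absolute zero. With that term I reach a barrier of 9.4 kcal/mol in electronic energy with zero-point energy above the separated molecules at ωB97M-V/def2-TZVP//B3LYP-D3(BJ)/def2-SVP in the gas phase. Next comes a barrier of 8.7 kcal/mol in enthalpy above the separated molecules at ωB97M-V/def2-TZVP//B3LYP-D3(BJ)/def2-SVP in the gas phase. Free energy is the next stop, and there I find a barrier of 24.2 kcal/mol in free energy (harmonic, 1 atm) above the separated molecules at ωB97M-V/def2-TZVP//B3LYP-D3(BJ)/def2-SVP in the gas phase. At B3LYP-D3(BJ)/def2-SVP in the gas phase, free energy (harmonic, 1 atm) in place of electronic energy raises the barrier, counted from the separated molecules, by 16.0 kcal/mol. I change the treatment of the low modes and land on a barrier of 24.0 kcal/mol in free energy (low modes after Grimme, 1 atm) above the separated molecules at ωB97M-V/def2-TZVP//B3LYP-D3(BJ)/def2-SVP in the gas phase. I change the standard state and get a barrier of 22.3 kcal/mol in free energy (harmonic, 1 M) above the separated molecules at ωB97M-V/def2-TZVP//B3LYP-D3(BJ)/def2-SVP in the gas phase. With both changes I have a barrier of 22.1 kcal/mol in free energy (low modes after Grimme, 1 M) above the separated molecules at ωB97M-V/def2-TZVP//B3LYP-D3(BJ)/def2-SVP in the gas phase.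

Where does the count begin? So far it began at the separated molecules. Now I move the start of the count and read a barrier of 18.7 kcal/mol in electronic energy above the complex of the two partners at ωB97M-V/def2-TZVP//B3LYP-D3(BJ)/def2-SVP in the gas phase. The same zero carries a barrier of 21.0 kcal/mol in free energy (harmonic, 1 atm) above the complex of the two partners at ωB97M-V/def2-TZVP//B3LYP-D3(BJ)/def2-SVP in the gas phase. Counted from the complex of the two partners the barrier in electronic energy at B3LYP-D3(BJ)/def2-SVP in the gas phase is 14.6 kcal/mol higher than counted from the separated molecules. The depth of the complex is no sharp number here: in a double-zeta basis close partners borrow each other's basis functions, and that lowers both the complex and the transition state by a few kcal/mol against the separated molecules.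

Now I turn to where the step leads. The step runs to a reaction energy of -54.2 kcal/mol in electronic energy between the separate, relaxed molecules of the two sides at ωB97M-V/def2-TZVP//B3LYP-D3(BJ)/def2-SVP in the gas phase. The blind forecast of -39.0 kcal/mol for the reaction energy in electronic energy between the separate, relaxed molecules of the two sides at ωB97M-V/def2-TZVP//B3LYP-D3(BJ)/def2-SVP in the gas phase came out 15.2 kcal/mol too high. The path ends show a reaction energy of -43.7 kcal/mol in electronic energy between the minima at the two ends of the path at ωB97M-V/def2-TZVP//B3LYP-D3(BJ)/def2-SVP in the gas phase. I also note a reaction energy of -36.4 kcal/mol in electronic energy between the minima at the two ends of the path at B3LYP-D3(BJ)/def2-SVP in the gas phase.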